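Which end of this nitrone bonds to which carbon of the alkyne, and how high is the barrier each way?

Let us start with the structures as drawn, before any energy. One molecule is `C[C:6]1=[N+:7]([O-:2])CCC1`. C6 carries a methyl group, belongs to a five-membered ring and is doubly bonded to N7. O2 sits on N7 and bears the negative formal charge, while N7 bears the positive one. The other molecule is `COCC[C:8]#[CH:3]`. C8 carries the methoxyethyl chain, and C3 carries a bare hydrogen.

The alkyne can meet the nitrone in two orientations, and that is the fork. One path, the substituted carbon at oxygen path, is `C[C:6]1=[N+:7]([O-:2])CCC1.COCC[C:8]#[CH:3]>>COCC[C:8]1=[CH:3][C@@:6]2(C)CCC[N:7]2[O:2]1`. Here C6-C3 forms and O2-C8 forms. The other path, the substituted carbon at carbon path, is `C[C:6]1=[N+:7]([O-:2])CCC1.COCC[C:8]#[CH:3]>>COCC[C:8]1=[CH:3][O:2][N:7]2CCC[C@@:6]21C`. Here C6-C8 forms and O2-C3 forms. Each product holds a new five-membered ring built from C6, N7, O2, C3 and C8. In both, C6-N7 drops to a single bond, and C3 and C8 end up joined by a double bond in place of the triple bond.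

Which orientation should have the lower barrier? The forecaster reasoned that the filled orbital of the nitrone would meet the empty orbital of the alkyne, and that this empty orbital would have its larger coefficient on C3. It thought that C6 should bond to C3 and that the oxygen should go to C8. It reasoned that joining C6 to C8 would bring two substituted atoms together and would force the methyl group, the ring and the chain into one corner of the transition state. The forecaster expected that the substituted carbon at oxygen path would have the lower barrier by a clear margin.

For the energies, the level is ωB97M-V/def2-TZVP//B3LYP-D3(BJ)/def2-SVP in the gas phase, the energies are given in electronic energy and a barrier is counted from the separated molecules, unless something else is named. The blind forecast that the substituted carbon at oxygen path would have the lower barrier does not hold: the barrier in electronic energy above the separated molecules at ωB97M-V/def2-TZVP//B3LYP-D3(BJ)/def2-SVP in the gas phase on the substituted carbon at carbon path, 14.0 kcal/mol, and that on the substituted carbon at oxygen path, 13.6 kcal/mol, are about the same. In the calculation, the barrier in electronic energy above the separated molecules at ωB97M-V/def2-TZVP//B3LYP-D3(BJ)/def2-SVP in the gas phase of the substituted carbon at oxygen path and that of the substituted carbon at carbon path lie 0.4 kcal/mol apart, which counts as about the same. The substituted carbon at oxygen path and the substituted carbon at carbon path lie too close to name a winner.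

Now look inside the two saddle points. On both paths the reacting atoms form a ring of five atoms at the transition state. Bond orders are Wiberg bond orders in the IAO basis and charges are IAO charges, at B3LYP-D3(BJ)/def2-SVP. The transition state is early in both paths. Take the new bonds one path at a time. On the path with C8 going to oxygen, C6-C3 has made 35% of its change in bond order at the transition state of the substituted carbon at oxygen path, and O2-C8 has made 29% of its change in bond order. On the rival path, C6-C8 has made 32% of its change in bond order at the transition state of the substituted carbon at carbon path, and O2-C3 has made 34% of its change in bond order. O2-C3 and C6-C8 are about equally far along at the transition state of the substituted carbon at carbon path.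

Next come the charges at these saddle points, atom by atom. At the nitrone carbon, the charge on C6 at the transition state of the substituted carbon at carbon path, 0.12 e, and that at the transition state of the substituted carbon at oxygen path, 0.13 e, are about the same. At the oxygen, the charge on O2 at the transition state of the substituted carbon at carbon path, -0.42 e, is more positive than that at the transition state of the substituted carbon at oxygen path, -0.45 e. Then the two alkyne carbons. The optimised structure on one path has C3 with a charge of -0.30 e at the transition state of the substituted carbon at oxygen path and C8 with a charge of 0.03 e. The rival saddle point has C8 with a charge of -0.13 e at the transition state of the substituted carbon at carbon path and C3 with a charge of -0.16 e.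

Finally, look at where the paths end. For the two products, `COCCC1=C[C@@]2(C)CCCN2O1` and `COCCC1=CON2CCC[C@]12C`, the reaction energy in electronic energy between the separate, relaxed molecules of the two sides at ωB97M-V/def2-TZVP//B3LYP-D3(BJ)/def2-SVP in the gas phase on the substituted carbon at oxygen path, -47.9 kcal/mol, is lower than that on the substituted carbon at carbon path, -45.4 kcal/mol. The barriers are also on hand at a second level, and there the barrier in electronic energy above the separated molecules at B3LYP-D3(BJ)/def2-SVP in the gas phase on the substituted carbon at carbon path, 8.5 kcal/mol, is higher than that on the substituted carbon at oxygen path, 7.2 kcal/mol.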